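`CC(C)[C@@H:7]([CH:3]=[CH2:5])[O:1][C:2](C)=[CH2:8]>>CC(C)/[CH:7]=[CH:3]\[CH2:5][CH2:8][C:2](C)=[O:1]`

`C[C@H:7]([CH:3]=[CH2:5])[O:1][C:2](C)=[CH2:8]>>C/[CH:7]=[CH:3]\[CH2:5][CH2:8][C:2](C)=[O:1]`

The pair shown is made of two reactions of a single class: each time, from left to right as drawn, a Claisen-type [3,3]-sigmatropic rearrangement of an allyl vinyl or allyl aryl ether, sulfide or amine.

One group separates the two structures: C7 bears an isopropyl group in the isopropyl member and a methyl group in the methyl member. On the left-hand side of each reaction stands an ether. Its oxygen, O1, is bonded to C7 and to C2. C7 also carries a vinyl unit, bonded through C3, with a double bond between C3 and C5. C2 has a double bond to the terminal methylene carbon C8. On the right-hand side stands an open-chain ketone, with C2 as its carbonyl carbon and O1 as its oxygen; a chain runs from C2 through C8, C5 and C3 to C7. In both reactions alike, C8-C5 is the new bond of the right-hand side, and O1-C7 is lost. C2-O1 and C7-C3 rise to double bonds, while C8-C2 and C3-C5 drop to single bonds. The changed group sits on C7 on each side, directly on an atom whose bonds change: on the left-hand side that carbon is bonded to O1, on the right-hand side it is doubly bonded to C3.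

The reaction energies compared are electronic ones, for the gas phase; one definition serves both members: right-hand side less left-hand side, taken between the reactant and the product, each at its lowest located minimum; the structures of reactants and products were optimised once, at B3LYP-D3(BJ)/def2-SVP, and both levels use them; two reaction energies within 1.0 kcal/mol of each other are too close to call; otherwise the more negative one is named as the lower. For the reaction energy at B3LYP/def2-SVP the calculation returns -19.7 kcal/mol for the isopropyl member and -19.6 kcal/mol for the methyl member: too close to call, the difference being 0.1 kcal/mol. The isopropyl member has a reaction energy of -17.9 kcal/mol at B3LYP-D3(BJ)/def2-SVP, the methyl member one of -19.8 kcal/mol: a difference of 1.9 kcal/mol, and the methyl member lies lower. Subtracting the isopropyl member's reaction energy from the methyl member's gives the energy of a formal exchange: the methyl member's reaction forwards, the isopropyl member's backwards. The step from B3LYP/def2-SVP to B3LYP-D3(BJ)/def2-SVP changes the reaction energy of the isopropyl member by +1.8 kcal/mol and that of the methyl member by -0.2 kcal/mol: the difference goes from +0.1 kcal/mol to -1.9 kcal/mol, a change of 2.0 kcal/mol. In this class, where 1,479 pairs of 1,517 reactions are counted, this change of level shifts a reaction energy by 1.5 kcal/mol and the difference within a pair by 0.7 kcal/mol, median sizes; in eight pairs out of ten the difference changes by at most 1.5 kcal/mol; of 1,088 pairs with a lower member at B3LYP/def2-SVP, that member is still the lower at B3LYP-D3(BJ)/def2-SVP in 931, the other one in 5, and the call is too close in 152; this pair is one of the pairs counted for the class. If a further pair from the class is to be judged, estimate the difference at B3LYP-D3(BJ)/def2-SVP by the one at B3LYP/def2-SVP; eight times out of ten the two lie within 1.5 kcal/mol; the lower member stays the lower in 931 of 1,088 pairs that can be ranked; a difference changes by 0.7 kcal/mol in the median, a reaction energy on its own shifts by 1.5 kcal/mol: at least twice as much; the accuracy of either level is not what these counts test. Carried over unchanged, this pair's difference would be off by 2.0 kcal/mol, outside the 1.5 kcal/mol allowed; and a ranking is possible at B3LYP-D3(BJ)/def2-SVP (the methyl member lower) but not at B3LYP/def2-SVP.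

How often such an estimate holds was counted on some computed cases of the class; for further cases it may hold less often.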